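For the step `CN[NH2:5].[H]/N=[C:2](/C)[CH2:8]C>>C[CH3:8].[H]/N=[C:2](/C)[NH:5]NC`, what does the barrier come to in two kinds of calculation, where does this step stand among its like, and what allowance does a next step need?

Sorted by what happens to the bonds, this step stands with steps that start from two molecules, from a public data set, recomputed alike, in which likewise a carbon-hydrogen bond forms, a carbon-nitrogen bond forms, a carbon-carbon bond breaks and a hydrogen-nitrogen bond breaks. Of a structure only the changing bonds, and which of them have an atom in common, decide on membership; 10 non-hydrogen atoms is the largest member's size.

The bonds to be made are C8-H5 and C2-N5; the bonds to be broken are N5-H5 and C8-C2. One reactant, `CN[NH2:5]`, is methylhydrazine, with two nitrogen atoms joined by a single bond. N5 is its terminal nitrogen and carries H5 and one further hydrogen, while the other nitrogen carries a methyl group and one hydrogen. The other reactant, `[H]/N=[C:2](/C)[CH2:8]C`, is an imine. C2 is its imine carbon, with a double bond to a nitrogen that bears one hydrogen, a single bond to a methyl group and a single bond to C8. C8 is a methylene carbon that also bears a methyl group. At the saddle point the reacting atoms C2, N5, H5 and C8 form a ring of four atoms. One product is ethane, `C[CH3:8]`, in which C8 bears the former H5. The other product, `[H]/N=[C:2](/C)[NH:5]NC`, has N5 on C2 where C8 stood, and N5 now bears one hydrogen.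

The geometries come from B3LYP-D3(BJ)/def2-SVP; the barriers, electronic energies in the gas phase, count from the separated molecules. The barrier of this step: 72.1 kcal/mol at B3LYP-D3(BJ)/def2-SVP; 80.4 kcal/mol at ωB97M-V/def2-TZVP; the move, +8.3 kcal/mol. Eight of ten of the 90 steps of its class computed alike show a move between +3.6 kcal/mol and +8.7 kcal/mol, with a median of +7.3 kcal/mol: this step lies inside that span. Take the barrier at B3LYP-D3(BJ)/def2-SVP of a next step computed alike and add the median of its class; the barrier at ωB97M-V/def2-TZVP should lie within 3.7 kcal/mol of that: it held in eight of ten or more of these steps. Taken as it is, this step's barrier at B3LYP-D3(BJ)/def2-SVP misses the one at ωB97M-V/def2-TZVP by 8.3 kcal/mol; the sum with the median, 79.4 kcal/mol, is 1.0 kcal/mol off, within the allowance. This step belongs to the 90 steps counted.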